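Which number is the barrier of this hydrogen shift, when several get quoted for one and the same saddle point?

Let us begin with the bonds. In `C/[C:2]([CH3:5])=[C:7](\C)[CH-:4][N+:9]#[C:1]c1cccc(C#N)c1>>C[C:2](=[CH2:5])/[C:7](C)=[CH:4]\[N:9]=[CH:1]\c1cccc(C#N)c1`, H5-C5 has to break and H5-C1 has to form. As drawn, from left to right, this step is a [1,6] shift of hydrogen from a methyl group, cis to the dipole on the far carbon of the vinyl group, to the nitrile carbon of a C-vinyl nitrile ylide, giving a 2-azatriene. Read the drawing slowly, atom by atom. C5 is a methyl carbon on C2, C4 carries the formal negative charge, N9 carries the formal positive charge, and C1 is the carbon bonded to the ring with the cyano group. The hydrogen H5 has to get from C5 to C1, the two ends of the chain C5, C2, C7, C4, N9, C1. The drawing also moves the double bonds: C5-C2 rises to a double bond, C7-C4 rises to a double bond, C2-C7 drops to a single bond, and C1-N9 drops from a triple to a double bond.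

Two questions stand open now. How high is the saddle point above the reactant? And how does that height depend on the kind of energy quoted and on the level of theory?

We need a convention here. Unless something else is named, an energy here is an electronic energy at ωB97M-V/def2-TZVP on geometries from B3LYP-D3(BJ)/def2-SVP in the gas phase and a barrier is counted from the reactant at its lowest located minimum. On that convention the step has a barrier of 14.8 kcal/mol at ωB97M-V/def2-TZVP//B3LYP-D3(BJ)/def2-SVP in the gas phase, in electronic energy, above the reactant at its lowest located minimum. That figure is a bare electronic energy, and the other kinds start from it.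

Zero-point energy is the vibrational energy that a molecule keeps even at absolute zero. With that term in place, the step has a barrier of 12.6 kcal/mol at ωB97M-V/def2-TZVP//B3LYP-D3(BJ)/def2-SVP in the gas phase, in electronic energy with zero-point energy, above the reactant at its lowest located minimum. Enthalpy comes next, and the step then has a barrier of 11.7 kcal/mol at ωB97M-V/def2-TZVP//B3LYP-D3(BJ)/def2-SVP in the gas phase, in enthalpy, above the reactant at its lowest located minimum. Free energy gives a barrier of 14.8 kcal/mol at ωB97M-V/def2-TZVP//B3LYP-D3(BJ)/def2-SVP in the gas phase, in free energy (harmonic, 1 atm), above the reactant at its lowest located minimum. The standard state is the next thing to vary, and the step then has a barrier of 14.8 kcal/mol at ωB97M-V/def2-TZVP//B3LYP-D3(BJ)/def2-SVP in the gas phase, in free energy (harmonic, 1 M), above the reactant at its lowest located minimum. Now the low modes get their own treatment, which brings a barrier of 14.0 kcal/mol at ωB97M-V/def2-TZVP//B3LYP-D3(BJ)/def2-SVP in the gas phase, in free energy (low modes after Grimme, 1 atm), above the reactant at its lowest located minimum. The standard state changes once more, to give a barrier of 14.0 kcal/mol at ωB97M-V/def2-TZVP//B3LYP-D3(BJ)/def2-SVP in the gas phase, in free energy (low modes after Grimme, 1 M), above the reactant at its lowest located minimum. Counted as a shift, the barrier, counted from the reactant at its lowest located minimum, moves by 0.8 kcal/mol when free energy (low modes after Grimme, 1 M) takes the place of electronic energy at B3LYP-D3(BJ)/def2-SVP in the gas phase: the two values count as about the same.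

Now for the level of theory, with the geometries held as they are. Keeping the structures of the saddle point and of the minima on both sides as B3LYP-D3(BJ)/def2-SVP gave them, the barrier in electronic energy above the reactant at its lowest located minimum in the gas phase is 11.6 kcal/mol at B3LYP-D3(BJ)/def2-SVP, 10.3 kcal/mol at PBE0-D3(BJ)/def2-SVP, 11.4 kcal/mol at PBE0-D3(BJ)/def2-TZVP, 12.4 kcal/mol at ωB97X-D/def2-SVP and 14.8 kcal/mol at ωB97M-V/def2-TZVP. Three of these levels can also be read against the one that supplied the geometries. For the first, from B3LYP-D3(BJ)/def2-SVP to PBE0-D3(BJ)/def2-SVP//B3LYP-D3(BJ)/def2-SVP the barrier, counted from the reactant at its lowest located minimum, falls by 1.3 kcal/mol; both barriers are in electronic energy in the gas phase. For the second, from B3LYP-D3(BJ)/def2-SVP to PBE0-D3(BJ)/def2-TZVP//B3LYP-D3(BJ)/def2-SVP the barrier, counted from the reactant at its lowest located minimum, moves by 0.2 kcal/mol: the two values count as about the same; both barriers are in electronic energy in the gas phase. For the third, from B3LYP-D3(BJ)/def2-SVP to ωB97X-D/def2-SVP//B3LYP-D3(BJ)/def2-SVP the barrier, counted from the reactant at its lowest located minimum, moves by 0.8 kcal/mol: the two values count as about the same; both barriers are in electronic energy in the gas phase.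

And where does the step lead, with `C=C(C)/C(C)=C\N=C\c1cccc(C#N)c1` at the end? The step has a reaction energy of -22.3 kcal/mol at B3LYP-D3(BJ)/def2-SVP in the gas phase, in electronic energy, between the minima at the two ends of the path. It also has a reaction energy of -27.1 kcal/mol at ωB97M-V/def2-TZVP//B3LYP-D3(BJ)/def2-SVP in the gas phase, in electronic energy, between the minima at the two ends of the path.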